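Groups first, in `CCO[C@H:9]1[O:7][O:8][O:5][C@@H:2]1C>>C[CH:2]=[O:5].CCO/[CH:9]=[O+:7]/[O-:8]`: C9 bears an ethoxy group and a hydrogen, and its neighbour C2 bears a methyl group and a hydrogen. As drawn, from left to right, this step is a cycloreversion of a primary ozonide to a carbonyl oxide and a carbonyl compound. The reactant `CCO[C@H:9]1[O:7][O:8][O:5][C@@H:2]1C` is a five-membered ring of two carbons and three oxygens. In it C9 is bonded directly to C2, and the oxygen chain O7, O8, O5 links them the other way round. Two ring bonds break: C9-C2 and O8-O5. The two fragments are `C[CH:2]=[O:5]` and `CCO/[CH:9]=[O+:7]/[O-:8]`. In the aldehyde, O5-C2 rises to a double bond, and C2 now bears that oxygen, the methyl group and a hydrogen. In the carbonyl oxide, C9-O7 rises to a double bond, O7 now carries a formal positive charge, and O8, at the end of the chain, a formal negative charge. On geometries from B3LYP-D3(BJ)/def2-SVP throughout: electronic energies in the gas phase, with barriers from the reactant at its lowest located minimum. 18.4 kcal/mol at B3LYP-D3(BJ)/def2-SVP, 19.3 kcal/mol at B3LYP-D3(BJ)/def2-TZVP: this step's barrier moves by +0.9 kcal/mol between the two. The 31 steps of its class computed alike show +0.5 kcal/mol in the median for that change, eight of ten between -0.2 kcal/mol and +1.3 kcal/mol: this step lies inside that span. In the median the class hardly moves, by +0.5 kcal/mol: what matters is the allowance; for a next step of this class computed alike, add the class's median to its barrier at B3LYP-D3(BJ)/def2-SVP and allow 0.8 kcal/mol either way for the barrier at B3LYP-D3(BJ)/def2-TZVP: eight of ten or more of the counted steps lay inside. This step's own barriers, 18.4 kcal/mol at B3LYP-D3(BJ)/def2-SVP and 19.3 kcal/mol at B3LYP-D3(BJ)/def2-TZVP, differ by 0.9 kcal/mol; the sum with the median, 18.9 kcal/mol, is 0.4 kcal/mol off, within the allowance. This step is itself among the 31 steps counted.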